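Look at the reacting atoms as drawn, and start with what sits on them and next to them: `CC[C:5]#[N+:6][O-:9].O=C1C=CC(=O)[CH:1]=[C:2]1Br>>CC[C:5]1=[N:6][O:9][C@:2]2(Br)C(=O)C=CC(=O)[C@H:1]12`. On the left you have two molecules. One is the nitrile oxide: an ethyl group sits on C5, C5 is triply bonded to N6, N6 carries a formal plus charge, and O9 on N6 carries a formal minus charge. The other is a bromobenzoquinone, a six-membered ring with two carbonyl groups. What sits on C1 and C2? C1 bears a hydrogen and C2 bears the bromine, and each of these two carbons has a carbonyl carbon of the ring as its neighbour. As drawn, from left to right, this step is a 1,3-dipolar cycloaddition of a nitrile oxide to an alkene.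

Which atoms meet? You can read that off the labels: two bonds form, C5-C1 and O9-C2. What becomes of the multiple bonds between the reacting atoms? C1-C2 drops to a single bond, and C5-N6 drops to a double bond. The formal charges on N6 and O9 are gone from the drawn product. And the rest of the quinone? The two carbonyl groups and the other ring double bond, between the two unlabelled carbons, are drawn unchanged on the right, and the ethyl group stays on C5.

What is new on the right? A five-membered ring of C5, N6, O9, C2 and C1, fused to the six-membered ring at C1-C2. C2 now holds the bromine and O9, C1 holds its hydrogen and C5, and the drawing gives both of these carbons a defined configuration.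

Both barriers are electronic energies in the gas phase, counted from the separated molecules, on geometries from B3LYP-D3(BJ)/def2-SVP. +3.8 kcal/mol: by so much this step's barrier moves from B3LYP-D3(BJ)/def2-SVP, 2.7 kcal/mol, to B3LYP-D3(BJ)/def2-TZVP, 6.5 kcal/mol. Its class, 1,453 steps computed alike, has a median of +2.9 kcal/mol for that change, with eight of ten from +2.1 kcal/mol to +4.0 kcal/mol: this step lies inside that span. For a next step of this class computed alike: add the class's median to the barrier at B3LYP-D3(BJ)/def2-SVP and allow for 1.1 kcal/mol: so near the sum came to the barrier at B3LYP-D3(BJ)/def2-TZVP in eight of ten or more of these steps. For this step the sum is 5.6 kcal/mol and the barrier at B3LYP-D3(BJ)/def2-TZVP 6.5 kcal/mol: 0.9 kcal/mol apart, within the allowance.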